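Two groups sit on the ring of `C[C:2]1=[CH:1][CH2:7][C:4](c2ncco2)=[CH:8][CH2:5]1`: a methyl group on C2 and an oxazole ring on C4, the latter joined through the oxazole carbon that stands between its nitrogen and its oxygen. Next to these two carbons are the two methylene carbons of the ring: C7 has C4 on one side and C1 on the other, and C5 has C2 on one side and C8 on the other. C1 and C8 each carry one hydrogen and no other group.

The whole step as drawn: `C[C:2]1=[CH:1][CH2:7][C:4](c2ncco2)=[CH:8][CH2:5]1>>C[c:2]1[cH:1][cH:7][c:4](-c2ncco2)[cH:8][cH:5]1.[H][H]`.

The step drawn here, read from left to right, is a loss of dihydrogen from a cyclohexa-1,4-diene to an arene.

Notes on the reactant: a six-membered carbon ring with two ring double bonds, C1-C2 and C8-C4. The methylene carbons C7 and C5 stand opposite each other, and each of the two ways round the ring from one to the other passes through two carbons: C1 and C2 on one side, C4 and C8 on the other. The methyl-bearing C2 and the oxazole-bearing C4 also stand opposite each other.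

The products are the arene `C[c:2]1[cH:1][cH:7][c:4](-c2ncco2)[cH:8][cH:5]1`, which still has the methyl group and the oxazole ring on C2 and C4, and dihydrogen, `[H][H]`.

Now the bonds. One bond forms: H7-H5, a new bond between a hydrogen taken from C7 and a hydrogen taken from C5. Two bonds break: H7-C7 and C5-H5. C7 and C5 each keep their other hydrogen and end up as ring carbons with one hydrogen apiece. The four ring bonds C7-C1, C7-C4, C2-C5 and C5-C8 are single as drawn in the reactant and gain double-bond character in the arene. C1-C2 and C8-C4, double as drawn in the reactant, become ring bonds of the arene. The bonds to the methyl group and to the oxazole ring stay single as drawn.

So the question for this step: how far have H7-H5, H7-C7 and C5-H5 come at the saddle point, and where does that place the step among its class?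

At B3LYP-D3(BJ)/def2-SVP in the gas phase: electronic energies, counted from the minimum at the reactant end of the path; a bond's progress is the share made of its change in Wiberg bond order between the path's two ends.

47.2 kcal/mol up to the saddle point, -0.6 kcal/mol from end to end of the path.

The saddle point has H7-H5 at 1.03 Å (bond order 0.43), H7-C7 at 1.50 Å (bond order 0.46) and C5-H5 at 1.51 Å (bond order 0.45).

There the three forming and breaking bonds have come 48% of their way on the mean; in its class, 92 steps computed alike, the median is 48% and eight of ten lie between 46% and 48%: this step lies at the upper edge of that span, within a point of its end.

These steps split at their median reaction energy, -2.5 kcal/mol: the more downhill half has its saddle points at a median of 47%, the other half at 48%: within a point of each other: in this class the two halves do not part; this step is of the less downhill half.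

Three classes, computed alike and ordered by their median reaction energies, each with that median and, behind it, the median of how far the bonds have come at its saddle points: an oxidation of a sulfide or thiophene at sulfur by a peracid, 79 steps: -42.1 kcal/mol, 26%; a hetero-Diels-Alder reaction of a diene with a heterodienophile, 617 steps: -15.4 kcal/mol, 43%; this step's class, 92 steps: -2.5 kcal/mol, 48%.

On a next step of this step's class allow for 2 points to either side of the class's median: eight of ten or more of its steps lie within that. At the more reliable ωB97M-V/def2-TZVP the median reaction energy for the oxidation of a sulfide or thiophene at sulfur by a peracid would be about -52 kcal/mol in place of -42.1 kcal/mol.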